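The bonds to be made and broken are read from the drawing `C[N@+:4](c1ccc([N+](=O)[O-])cc1)([CH2:3][C:6]#[CH:8])[O-:2]>>C[N:4](c1ccc([N+](=O)[O-])cc1)[O:2][CH:8]=[C:6]=[CH2:3]`: C8-O2 forms, and C3-N4 breaks. As drawn, from left to right, this step is a [2,3] shift of propargylamine N-oxides to O-allenyl hydroxylamines. In the reactant, N4 carries a formal positive charge and O2, bonded to it, a formal negative charge. N4 bears four different groups and is drawn as a stereocentre: O2, a methyl group, a para-nitrophenyl ring and the methylene carbon C3. C3 is joined to N4 on one side and to C6 on the other. C6 bears no hydrogen and is triply bonded to C8, the terminal alkyne carbon, which carries one hydrogen. The oxygen and the terminal carbon that are to be joined are linked in the reactant through the three atoms N4, C3 and C6. In the product, O2 is a neutral oxygen standing between N4 and C8, and N4 is a neutral nitrogen with three substituents and no drawn stereocentre. C8-C6, triple in the reactant, drops to a double bond, and C6-C3 rises to a double bond. C6 now stands between two double bonds as the central carbon of the allene, C8 bears O2 and its hydrogen, and C3 is a terminal methylene carbon. Barriers from the reactant at its lowest located minimum, in electronic energy, in the gas phase, on geometries optimised at B3LYP-D3(BJ)/def2-SVP. +0.3 kcal/mol: by so much this step's barrier moves from B3LYP/def2-SVP, 11.6 kcal/mol, to B3LYP-D3(BJ)/def2-SVP, 11.9 kcal/mol. The median move among 36 steps of its class computed alike is 0.0 kcal/mol; eight of ten of those steps lie between -1.3 kcal/mol and +0.3 kcal/mol: this step lies at the upper edge of that span. The class's median move, 0.0 kcal/mol, is slight, and the allowance is what counts; take the barrier at B3LYP/def2-SVP of a next step computed alike and add the median of its class; the barrier at B3LYP-D3(BJ)/def2-SVP should lie within 1.3 kcal/mol of that: for eight of ten or more of the counted steps the allowance was enough. 0.3 kcal/mol is this step's miss with nothing added, 0.3 kcal/mol its miss with the median added (11.6 kcal/mol gives 11.6 kcal/mol, against 11.9 kcal/mol at B3LYP-D3(BJ)/def2-SVP); the second is within the allowance. This step is one of the 36 steps counted. On the same geometries the more reliable ωB97M-V/def2-TZVP gives this step a barrier of 21.5 kcal/mol.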